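I take the drawing as it stands: `C[CH:4]=[N+:9]=[N-:5].CC(C)[C:1]1=[CH:6]CCC1>>CC(C)[C@:1]12CCC[C@H:6]1[C@@H:4](C)[N:9]=[N:5]2`. C4 carries a methyl group and one hydrogen, and it is joined to N9, the middle nitrogen of the diazo group. N5 is the end nitrogen and bears no further group. C1 carries the isopropyl group and belongs to the ring of five atoms. C6, its double-bond partner in that ring, carries one hydrogen.

Now I read off the changes. Two bonds must form: C4-C6 and N5-C1. C6-C1 drops to a single bond, and so does C4-N9. A new ring of five atoms closes, made of C1, C6, C4, N9 and N5.

The step drawn here, read from left to right, is a 1,3-dipolar cycloaddition of a diazo compound to an alkene.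

One saddle point lies ahead of me, and it can carry several numbers. How high is it? Which kind of energy do I quote, and from which starting point do I count?

Before any number, I fix the setting, unless another is named: electronic energy, ωB97M-V/def2-TZVP//B3LYP-D3(BJ)/def2-SVP, the gas phase, with a barrier measured from the separated molecules. On that footing, the step shows a barrier that comes to 15.9 kcal/mol in electronic energy above the separated molecules at ωB97M-V/def2-TZVP//B3LYP-D3(BJ)/def2-SVP in the gas phase.

Now I walk through the kinds of energy, one at a time. Zero-point energy is the first addition. With it in place, I write down a barrier that comes to 17.4 kcal/mol in electronic energy with zero-point energy above the separated molecules at ωB97M-V/def2-TZVP//B3LYP-D3(BJ)/def2-SVP in the gas phase.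

The enthalpy of activation is the heat taken up at constant pressure in passing from the starting molecules to the saddle point. For this step I note a barrier that comes to 16.6 kcal/mol in enthalpy above the separated molecules at ωB97M-V/def2-TZVP//B3LYP-D3(BJ)/def2-SVP in the gas phase.

Free energy comes after that, and I begin with the harmonic treatment. The saddle point carries a barrier that comes to 31.0 kcal/mol in free energy (harmonic, 1 atm) above the separated molecules at ωB97M-V/def2-TZVP//B3LYP-D3(BJ)/def2-SVP in the gas phase. The low modes are my next choice. Treated after Grimme, they give a barrier that comes to 31.1 kcal/mol in free energy (low modes after Grimme, 1 atm) above the separated molecules at ωB97M-V/def2-TZVP//B3LYP-D3(BJ)/def2-SVP in the gas phase.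

The standard state is the last choice on my list. Back in the harmonic treatment, I get a barrier that comes to 29.1 kcal/mol in free energy (harmonic, 1 M) above the separated molecules at ωB97M-V/def2-TZVP//B3LYP-D3(BJ)/def2-SVP in the gas phase. With the low modes after Grimme, I arrive at a barrier that comes to 29.2 kcal/mol in free energy (low modes after Grimme, 1 M) above the separated molecules at ωB97M-V/def2-TZVP//B3LYP-D3(BJ)/def2-SVP in the gas phase.

Next comes the starting point. From where do I count? The two partners also form a complex at the reactant end of the path, and I move the zero there. The step then shows a barrier that comes to 19.8 kcal/mol in electronic energy above the complex of the two partners at ωB97M-V/def2-TZVP//B3LYP-D3(BJ)/def2-SVP in the gas phase. I keep that zero and turn to the low-mode free energy, which gives a barrier that comes to 22.8 kcal/mol in free energy (low modes after Grimme, 1 atm) above the complex of the two partners at ωB97M-V/def2-TZVP//B3LYP-D3(BJ)/def2-SVP in the gas phase.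

How far apart are the two zeros themselves? I check that now.

Counted from the complex of the two partners the barrier in electronic energy at B3LYP-D3(BJ)/def2-SVP in the gas phase is 5.7 kcal/mol higher than counted from the separated molecules. One caution: in a basis of this size each partner borrows the other's basis functions once the two are close, which lowers the complex and the transition state by a few kcal/mol against the separated molecules (basis-set superposition).

Where does the step lead? The step has a reaction energy that comes to -38.6 kcal/mol in electronic energy between the minima at the two ends of the path at ωB97M-V/def2-TZVP//B3LYP-D3(BJ)/def2-SVP in the gas phase. The path shows a reaction energy that comes to -30.9 kcal/mol in electronic energy between the minima at the two ends of the path at B3LYP-D3(BJ)/def2-SVP in the gas phase.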